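`CCC/[C:9](C)=[S+:7]/[O-:6].C[C:2]#[C:3]C(F)F`

A propyl group and a methyl group sit on C9, the carbon of the carbon-sulfur double bond, and S7 carries O6, with a formal positive charge on S7 and a formal negative charge on O6. In the other partner, a methyl group sits on C2 and a difluoromethyl group on C3, the two ends of the triple bond. The reaction as drawn is `CCC/[C:9](C)=[S+:7]/[O-:6].C[C:2]#[C:3]C(F)F>>CCC[C@@:9]1(C)[S:7][O:6][C:2](C)=[C:3]1C(F)F`. The step drawn here, read from left to right, is a 1,3-dipolar cycloaddition of a sulfine (a thiocarbonyl oxide) to an alkyne. Two bonds form, C9-C3 and O6-C2: C9 joins the carbon bearing the difluoromethyl group, and O6 joins the carbon bearing the methyl group. The product has a five-membered ring of C9, S7, O6, C2 and C3. C9-S7 drops to a single bond, and C3-C2 drops to a double bond.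

The saddle point and the minima on both sides were optimised at B3LYP-D3(BJ)/def2-SVP, and each other level named here is a single point on those structures. How high is the barrier at the level of the optimisation, and how far does the number differ from level to level? Barriers are counted from the complex of the two partners; unless something else is named they are given in electronic energy, in the gas phase, at B3LYP-D3(BJ)/def2-SVP. The starting value for this step is a barrier of 21.5 kcal/mol in electronic energy above the complex of the two partners at B3LYP-D3(BJ)/def2-SVP in the gas phase. The step as a whole comes with a reaction energy of -51.0 kcal/mol in electronic energy between the minima at the two ends of the path at B3LYP-D3(BJ)/def2-SVP in the gas phase.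

What happens when the basis set stays and the dispersion term is left out? This single point gives a barrier of 25.0 kcal/mol in electronic energy above the complex of the two partners at B3LYP/def2-SVP//B3LYP-D3(BJ)/def2-SVP in the gas phase. Beside it stands a reaction energy of -47.7 kcal/mol in electronic energy between the minima at the two ends of the path at B3LYP/def2-SVP//B3LYP-D3(BJ)/def2-SVP in the gas phase. Set against B3LYP-D3(BJ)/def2-SVP, B3LYP/def2-SVP//B3LYP-D3(BJ)/def2-SVP raises the barrier, counted from the complex of the two partners, by 3.4 kcal/mol, both in electronic energy in the gas phase.

The next two levels bring in other functionals and other basis sets. The calculation arrives at a barrier of 22.7 kcal/mol in electronic energy above the complex of the two partners at M06-2X/6-31G(d)//B3LYP-D3(BJ)/def2-SVP in the gas phase. For the whole step there is a reaction energy of -57.0 kcal/mol in electronic energy between the minima at the two ends of the path at M06-2X/6-31G(d)//B3LYP-D3(BJ)/def2-SVP in the gas phase. Set against B3LYP-D3(BJ)/def2-SVP, M06-2X/6-31G(d)//B3LYP-D3(BJ)/def2-SVP raises the barrier, counted from the complex of the two partners, by 1.2 kcal/mol, both in electronic energy in the gas phase. The second of these levels yields a barrier of 26.6 kcal/mol in electronic energy above the complex of the two partners at ωB97X-D/6-311+G(d,p)//B3LYP-D3(BJ)/def2-SVP in the gas phase. The step as a whole has a reaction energy of -49.5 kcal/mol in electronic energy between the minima at the two ends of the path at ωB97X-D/6-311+G(d,p)//B3LYP-D3(BJ)/def2-SVP in the gas phase. Set against B3LYP-D3(BJ)/def2-SVP, ωB97X-D/6-311+G(d,p)//B3LYP-D3(BJ)/def2-SVP raises the barrier, counted from the complex of the two partners, by 5.1 kcal/mol, both in electronic energy in the gas phase.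

The last two levels share one basis set and differ in functional. The saddle point now lies at a barrier of 25.8 kcal/mol in electronic energy above the complex of the two partners at PBE0-D3(BJ)/def2-TZVP//B3LYP-D3(BJ)/def2-SVP in the gas phase. Its companion value is a reaction energy of -43.9 kcal/mol in electronic energy between the minima at the two ends of the path at PBE0-D3(BJ)/def2-TZVP//B3LYP-D3(BJ)/def2-SVP in the gas phase. Set against B3LYP-D3(BJ)/def2-SVP, PBE0-D3(BJ)/def2-TZVP//B3LYP-D3(BJ)/def2-SVP raises the barrier, counted from the complex of the two partners, by 4.2 kcal/mol, both in electronic energy in the gas phase. On the same structures, the remaining level yields a barrier of 28.2 kcal/mol in electronic energy above the complex of the two partners at ωB97M-V/def2-TZVP//B3LYP-D3(BJ)/def2-SVP in the gas phase. The whole step comes with a reaction energy of -43.5 kcal/mol in electronic energy between the minima at the two ends of the path at ωB97M-V/def2-TZVP//B3LYP-D3(BJ)/def2-SVP in the gas phase. Set against B3LYP-D3(BJ)/def2-SVP, ωB97M-V/def2-TZVP//B3LYP-D3(BJ)/def2-SVP raises the barrier, counted from the complex of the two partners, by 6.7 kcal/mol, both in electronic energy in the gas phase.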